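Trust nothing that has not been read off the drawing, so the drawing comes first. The azide `Fc1cccc([N:5]=[N+:9]=[N-:6])c1` is a chain of three nitrogens. N5 is the nitrogen bonded to the phenyl ring, and that ring carries a fluorine. N9 is the central nitrogen and carries the formal plus charge; N6 is the terminal nitrogen, carries the formal minus charge and bears no substituent. The alkyne `COC(=O)C[C:8]#[CH:1]` ends in a hydrogen at C1. Its other alkyne carbon, C8, bears a methylene group, and that methylene group is joined to the carbonyl carbon of a methyl ester.

The product as drawn is `COC(=O)C[c:8]1[n:5](-c2cccc(F)c2)[n:9][n:6][cH:1]1`. There N5 is bonded to C8 and N6 to C1. Two bonds form, N5-C8 and N6-C1. The new ring of the product has five atoms. Drawn this way, the phenyl ring on N5 and the methylene group on C8 end up on neighbouring ring atoms. Count the hydrogens too: C1 bears one in the alkyne and one in the product, and no hydrogen moves. C8-C1, a triple bond in the alkyne, stands inside the ring in the product, and so do N5-N9 and N9-N6. The step drawn here, read from left to right, is a 1,3-dipolar cycloaddition of an azide to an alkyne.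

The drawing holds two end points and no energies; what lies between them is for the calculation to show. Its terms deserve a check first. By bond order is meant the Wiberg bond order in the IAO basis. The setting, unless another is named: electronic energy, B3LYP-D3(BJ)/def2-SVP, the gas phase, with a barrier measured from the complex of the two partners.

How far apart stand N5 and C8, and N6 and C1, on the climb? 26% of the way along the stretch of the path in which the bonds change, the electronic energy at B3LYP-D3(BJ)/def2-SVP in the gas phase lies 20.2 kcal/mol above the complex of the two partners; N5-C8 measures 2.32 Å (bond order 0.21), N6-C1 measures 2.12 Å (0.30). Where does the transition state lie? The transition state lies at 29% of the stretch of the path in which the bonds change. And by the other yardstick, how far have the bond changes come there? Judged by how far the bond changes have come at the transition state, 23% on average (under 40% early, over 60% late), the transition state is early; the per cent of the stretch says where it lies on the way, which is another measure.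

How high is that transition state? The calculation puts the top at a 20.4 kcal/mol barrier at B3LYP-D3(BJ)/def2-SVP in the gas phase, in electronic energy, above the complex of the two partners. Beside it stands a 24.2 kcal/mol barrier at ωB97M-V/def2-TZVP//B3LYP-D3(BJ)/def2-SVP in the gas phase, in electronic energy, above the complex of the two partners. The path runs in one stage.

Keep an eye on the pair N5-C8 and N6-C1, with N9 standing between N5 and N6 in the chain. What do N5-C8 and N6-C1 measure on the descent? 96% of the way along the stretch of the path in which the bonds change, the electronic energy at B3LYP-D3(BJ)/def2-SVP in the gas phase lies 47.7 kcal/mol below the complex of the two partners; N5-C8 measures 1.50 Å (bond order 1.11), N6-C1 measures 1.38 Å (1.27). The path goes on beyond the point at 96% of that stretch: the energy there is still 14.8 kcal/mol above the minimum at the product end of the path. The calculation finds a reaction energy of -62.5 kcal/mol at B3LYP-D3(BJ)/def2-SVP in the gas phase, in electronic energy, between the minima at the two ends of the path.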